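How high is the barrier of this step between an alkyne and a boron compound, and how far does that number differ from level to level?

The alkyne `Fc1ccccc1[C:2]#[CH:4]` has a benzene ring on C2, with fluorine on the ring carbon next to the point of attachment, and a lone hydrogen on C4. The boron compound `C[B:9](Cl)[Cl:3]` has a methyl group and two chlorines on B9, and one of these chlorines is Cl3. The step as drawn is `Fc1ccccc1[C:2]#[CH:4].C[B:9](Cl)[Cl:3]>>C[B:9](Cl)/[C:2](c1ccccc1F)=[CH:4]\[Cl:3]`. The step drawn here, read from left to right, is a haloboration of an alkyne, boron and the halogen adding to one side over four centres. Two bonds form, C2-B9 and C4-Cl3, and one breaks, B9-Cl3. C2-C4, a triple bond as drawn, stands as a double bond in the product.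

The saddle point and the minima on both sides were optimised at B3LYP-D3(BJ)/def2-SVP, and every other level is a single point on those geometries. The setting, unless another is named: electronic energy, B3LYP-D3(BJ)/def2-SVP, the gas phase, with a barrier measured from the separated molecules. What does each of the other levels do to the barrier, and what barrier and reaction energy does each one give?

Two of the levels belong to the family of the geometry's own level: going from B3LYP-D3(BJ)/def2-SVP to B3LYP/def2-SVP//B3LYP-D3(BJ)/def2-SVP, in electronic energy in the gas phase, raises the barrier, counted from the separated molecules, by 8.9 kcal/mol, and going from B3LYP-D3(BJ)/def2-SVP to B3LYP-D3(BJ)/6-31G(d)//B3LYP-D3(BJ)/def2-SVP, in electronic energy in the gas phase, lowers the barrier, counted from the separated molecules, by 1.2 kcal/mol. Another family comes next: going from B3LYP-D3(BJ)/def2-SVP to M06-2X/6-311+G(d,p)//B3LYP-D3(BJ)/def2-SVP, in electronic energy in the gas phase, raises the barrier, counted from the separated molecules, by 4.2 kcal/mol. The remaining two levels belong to a third family and differ in basis set: going from B3LYP-D3(BJ)/def2-SVP to ωB97X-D/def2-SVP//B3LYP-D3(BJ)/def2-SVP, in electronic energy in the gas phase, raises the barrier, counted from the separated molecules, by 2.2 kcal/mol, and going from B3LYP-D3(BJ)/def2-SVP to ωB97X-D/def2-TZVP//B3LYP-D3(BJ)/def2-SVP, in electronic energy in the gas phase, raises the barrier, counted from the separated molecules, by 5.7 kcal/mol.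

For the height of the saddle point itself, in the same order of levels and headed by the geometry's own level, on the geometries optimised at B3LYP-D3(BJ)/def2-SVP, the saddle point's and those of the minima on both sides, the barrier in electronic energy above the separated molecules in the gas phase comes to 14.5 kcal/mol at B3LYP-D3(BJ)/def2-SVP, 23.4 kcal/mol at B3LYP/def2-SVP, 13.3 kcal/mol at B3LYP-D3(BJ)/6-31G(d), 18.7 kcal/mol at M06-2X/6-311+G(d,p), 16.7 kcal/mol at ωB97X-D/def2-SVP and 20.2 kcal/mol at ωB97X-D/def2-TZVP.

What energy separates the two sides of the step? The calculation finds a reaction energy of -18.0 kcal/mol in electronic energy between the separate, relaxed molecules of the two sides at B3LYP-D3(BJ)/def2-SVP in the gas phase. Next in the same order comes a reaction energy of -10.2 kcal/mol in electronic energy between the separate, relaxed molecules of the two sides at B3LYP/def2-SVP//B3LYP-D3(BJ)/def2-SVP in the gas phase. Then stands a reaction energy of -20.1 kcal/mol in electronic energy between the separate, relaxed molecules of the two sides at B3LYP-D3(BJ)/6-31G(d)//B3LYP-D3(BJ)/def2-SVP in the gas phase. The second family gives a reaction energy of -14.2 kcal/mol in electronic energy between the separate, relaxed molecules of the two sides at M06-2X/6-311+G(d,p)//B3LYP-D3(BJ)/def2-SVP in the gas phase. The third family opens with a reaction energy of -18.2 kcal/mol in electronic energy between the separate, relaxed molecules of the two sides at ωB97X-D/def2-SVP//B3LYP-D3(BJ)/def2-SVP in the gas phase. Its other basis set gives a reaction energy of -15.0 kcal/mol in electronic energy between the separate, relaxed molecules of the two sides at ωB97X-D/def2-TZVP//B3LYP-D3(BJ)/def2-SVP in the gas phase.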